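In `Cc1ccc([C:9](=[O:4])[CH:8]=[C:1]=[O:7])cc1` the carbonyl carbon C9 carries a para-tolyl ring, and C8, which bears one hydrogen, links C9 to the ketene carbon C1, itself double-bonded to O7. In `CO[C:10]#[CH:2]` the alkyne carbon C10 carries the methoxy group, and the other alkyne carbon, C2, carries a hydrogen. The whole step is drawn as `Cc1ccc([C:9](=[O:4])[CH:8]=[C:1]=[O:7])cc1.CO[C:10]#[CH:2]>>CO[c:10]1[o:4][c:9](-c2ccc(C)cc2)[cH:8][c:1](=[O:7])[cH:2]1`. The step drawn here, read from left to right, is a [4+2] cycloaddition of an alpha-oxoketene with an alkyne to a 4H-pyran-4-one.

Two bonds form, O4-C10 and C1-C2. The product ring has six members: O4, C9, C8, C1, C2 and C10. In the drawing, O4-C9 and C8-C1 each drop to a single bond, C2-C10 drops from a triple to a double bond, and C9-C8 rises to a double bond.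

The saddle point and the minima on both sides were optimised at B3LYP-D3(BJ)/def2-SVP in the gas phase, and every other level named below is a single point on those structures. How high is the barrier at each level? What does each level give for the reaction energy? By how much does each single-point barrier differ from the barrier at the level of the optimisation? This discussion concerns this one saddle point and these levels.

For the energies, the level is B3LYP-D3(BJ)/def2-SVP in the gas phase and the energies are given in electronic energy, unless something else is named; a barrier is counted from the separated molecules. The level of the optimisation puts the step at a barrier of 3.2 kcal/mol in electronic energy above the separated molecules at B3LYP-D3(BJ)/def2-SVP in the gas phase. A first single point comes to a barrier of 7.1 kcal/mol in electronic energy above the separated molecules at B3LYP/6-31G(d)//B3LYP-D3(BJ)/def2-SVP in the gas phase. The second yields a barrier of 6.4 kcal/mol in electronic energy above the separated molecules at B3LYP-D3(BJ)/def2-TZVP//B3LYP-D3(BJ)/def2-SVP in the gas phase. The third brings a barrier of 2.9 kcal/mol in electronic energy above the separated molecules at PBE0-D3(BJ)/def2-SVP//B3LYP-D3(BJ)/def2-SVP in the gas phase. The calculation also returns a barrier of 9.2 kcal/mol in electronic energy above the separated molecules at M06-2X/6-311+G(d,p)//B3LYP-D3(BJ)/def2-SVP in the gas phase. The final entry in this series is a barrier of 10.8 kcal/mol in electronic energy above the separated molecules at ωB97X-D/def2-TZVP//B3LYP-D3(BJ)/def2-SVP in the gas phase.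

Now the other end of the path, the product set against the two starting molecules. The level of the optimisation has a -75.7 kcal/mol reaction energy in electronic energy between the separate, relaxed molecules of the two sides at B3LYP-D3(BJ)/def2-SVP in the gas phase. The single points, in the same sequence, begin with a -71.2 kcal/mol reaction energy in electronic energy between the separate, relaxed molecules of the two sides at B3LYP/6-31G(d)//B3LYP-D3(BJ)/def2-SVP in the gas phase. Next comes a -68.5 kcal/mol reaction energy in electronic energy between the separate, relaxed molecules of the two sides at B3LYP-D3(BJ)/def2-TZVP//B3LYP-D3(BJ)/def2-SVP in the gas phase. The third entry is a -83.5 kcal/mol reaction energy in electronic energy between the separate, relaxed molecules of the two sides at PBE0-D3(BJ)/def2-SVP//B3LYP-D3(BJ)/def2-SVP in the gas phase. The fourth is a -69.7 kcal/mol reaction energy in electronic energy between the separate, relaxed molecules of the two sides at M06-2X/6-311+G(d,p)//B3LYP-D3(BJ)/def2-SVP in the gas phase. The series closes with a -70.8 kcal/mol reaction energy in electronic energy between the separate, relaxed molecules of the two sides at ωB97X-D/def2-TZVP//B3LYP-D3(BJ)/def2-SVP in the gas phase.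

That leaves the barrier at each single point, set against the level of the optimisation. Taking the first of them, in electronic energy in the gas phase, the change from B3LYP-D3(BJ)/def2-SVP to B3LYP/6-31G(d)//B3LYP-D3(BJ)/def2-SVP raises the barrier, counted from the separated molecules, by 3.9 kcal/mol. For the second, in electronic energy in the gas phase, the change from B3LYP-D3(BJ)/def2-SVP to B3LYP-D3(BJ)/def2-TZVP//B3LYP-D3(BJ)/def2-SVP raises the barrier, counted from the separated molecules, by 3.2 kcal/mol. For the third, in electronic energy in the gas phase, the change from B3LYP-D3(BJ)/def2-SVP to PBE0-D3(BJ)/def2-SVP//B3LYP-D3(BJ)/def2-SVP moves the barrier, counted from the separated molecules, by 0.3 kcal/mol, which counts as about the same. For the fourth, in electronic energy in the gas phase, the change from B3LYP-D3(BJ)/def2-SVP to M06-2X/6-311+G(d,p)//B3LYP-D3(BJ)/def2-SVP raises the barrier, counted from the separated molecules, by 6.0 kcal/mol. Finally, in electronic energy in the gas phase, the change from B3LYP-D3(BJ)/def2-SVP to ωB97X-D/def2-TZVP//B3LYP-D3(BJ)/def2-SVP raises the barrier, counted from the separated molecules, by 7.6 kcal/mol.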